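`O=C(Nc1ccc(Cl)cc1Cl)c1n[n:7][n:8](-[c:9]2[cH:3]ccc[c:4]2[CH3:6])[c:2]1[NH2:1]`
`CCC#[C:11][c:12]1sc(NC(=O)c2ccc(S(=O)(=O)N3CCCCC3)cc2)[n:10][c:14]1-[c:15]1[cH:16]c(C)cc[c:17]1C`

A: Start at the single bond N8-C9 of `O=C(Nc1ccc(Cl)cc1Cl)c1n[n:7][n:8](-[c:9]2[cH:3]ccc[c:4]2[CH3:6])[c:2]1[NH2:1]`, compound P. It ties a five-membered ring holding three nitrogens in a row to a benzene ring, and that bond is the only link between the two rings.

B: My partner for it is C14-C15 of `CCC#[C:11][c:12]1sc(NC(=O)c2ccc(S(=O)(=O)N3CCCCC3)cc2)[n:10][c:14]1-[c:15]1[cH:16]c(C)cc[c:17]1C`, compound Q. There a five-membered ring with one sulfur and one nitrogen carries a benzene ring that has two methyl groups on it.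

A: Each shows a turn around the bond that joins two aromatic rings, by way of the flat form.

B: The likeness is plain: in both drawings a five-membered ring sits on a six-membered ring through one single bond, and the two rings swing about that bond alone.

A: The difference at the bond lies on the five-membered side. Compound P joins through a ring nitrogen, compound Q through a ring carbon. The five-membered ring of compound P also bears an amide carbonyl, and in compound Q the sulfur sits between the alkyne-bearing carbon and the carbon with the amide nitrogen.

B: Where do the numbers come from?

A: Both geometries and energies stem from the neural network potential OrbMol v2.

B: Then walk me around each axis. Which atoms flank it?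

A: Around N8-C9 of compound P, C4 bears a methyl group, C3 bears a hydrogen, C2 bears an amino group and N7 is bare. Around C14-C15 of compound Q, C12 bears an alkyne carbon, N10 is bare, C17 bears a methyl group and C16 bears a hydrogen.

B: Four neighbours per axis, then. When the rings line up, each neighbour on one ring has to meet one on the other. Which pairs meet?

A: At the top of the barrier C2 of compound P faces C3 and N7 faces C4. At the top of the barrier C12 of compound Q faces C16 and N10 faces C17.

B: How far do the rings turn to reach that arrangement?

A: The twist about N8-C9 of compound P reads 8° at the top of the barrier, against about 65° in the starting form and about 80° in the final form. The torsion angle C2-N8-C9-C4 of compound P measures 171° at the top of the barrier. At the top of the barrier the angle between the two ring planes of compound Q comes to 0°; it is about 50° in the starting form and about 50° in the final form.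

B: What do the meeting edges look like there?

A: On the edge where C2 of compound P faces C3, the closest contact at the top of the barrier is H1···H3 at 1.83 Å. Where N7 of compound P passes C4, N7···H6 closes to 2.49 Å at the top of the barrier. At the top of the barrier, where C12 of compound Q meets C16, C11···H16 is down to 2.22 Å.

B: And the axis itself, in compound P?

A: N8-C9 of compound P moves from 1.43 Å through 1.44 Å at the top of the barrier to 1.43 Å. The angle N7-N8-C9 of compound P goes from 122° in the starting form to 119° at the top of the barrier and to 122° in the final form.

B: What does the whole passage cost?

A: The scale is gas-phase electronic energy, from the starting minimum. The calculation puts a barrier of 9.6 kcal/mol for compound P beside a 4.3 kcal/mol barrier for compound Q.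

B: Each barrier comes from one starting conformer only. Every bond stays in place along the way, and start and end are drawn alike. What separates the two ends in energy?

A: The end of compound P lies at 0.1 kcal/mol against the start, which counts as level. The end minus the start of compound Q is 0.0 kcal/mol, too little to call one the lower.

B: From compound Q to compound P the barrier goes up by 5.3 kcal/mol.

A: The two drawings also part ways at their far ends. Compound P has an amide leading to a dichlorophenyl ring, compound Q has an amide leading to a benzene ring with a piperidine sulfonyl group, and its alkyne ends in an ethyl group.

B: These molecules differ in more than the groups next to the axis.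

A: Keep one further limit in view.

B: Each molecule has a single located saddle point here, and others may exist. And the method behind the energies?

A: The potential approximates ωB97M-V/def2-TZVPD.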